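A: Take `C/[N:9]=[C:8](C)/[CH:3]=[CH:1]\[O:6][SiH:7](C)C>>C[N:9](/[C:8](C)=[CH:3]\[CH:1]=[O:6])[SiH:7](C)C`. N9-Si7 forms and O6-Si7 breaks, and those two are the only bonds made or broken outright.

B: So the silicon changes partner. What does Si7 carry with it?

A: One hydrogen and two methyl groups, and all three stay on it.

B: And what lies between O6 and N9?

A: Three carbons. O6 is bonded to C1, C1 to C3, C3 to C8, and C8 to N9. As drawn, the reactant has its double bonds at C3-C1 and N9-C8, and both C8 and N9 bear a methyl group.

B: What must that chain do once the silicon has crossed from one end to the other?

A: Its bonds have to swap. C8-C3 rises to a double bond and C1-O6 rises to a double bond. N9-C8 drops to a single bond and C3-C1 drops to a single bond.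

B: What does the product look like at each end?

A: O6 is now a carbonyl oxygen on C1, which keeps its hydrogen. N9 is bonded to Si7, to its methyl group and to C8, and C8 keeps its methyl group.

B: Any formal charges, or a ring in either drawn structure?

A: Neither structure has a formal charge and neither contains a ring. Reactant and product are isomers, and all six bond changes belong to the same step. As drawn, C8 and O6 stand on the same side of C3-C1.

B: How high is the barrier to this step?

A: Energies are electronic, at B3LYP-D3(BJ)/def2-SVP; the barrier is counted from the minimum at the reactant end of the path; each number in a solvent rests on single points at the gas-phase geometries and is set against the gas phase; 0.5 kcal/mol or less counts as about the same.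

B: For the transfer of Si7 from O6 to N9, the calculation gives a barrier of 8.4 kcal/mol in the gas phase.

A: In acetonitrile the conductor-like model lowers the barrier by 1.4 kcal/mol and SMD lowers it by 1.4 kcal/mol.

B: In toluene the conductor-like model lowers the barrier by 0.8 kcal/mol and SMD lowers it by 0.6 kcal/mol.

A: Of the two solvents in the conductor-like model, acetonitrile gives the lower barrier, by 0.6 kcal/mol.

B: Charges are IAO charges.

A: As drawn, the labelled atoms are the nitrogen N9, the three carbons C8, C3 and C1, the oxygen O6 and the silicon Si7; at them N9-Si7 forms, O6-Si7 breaks, C8-C3 and C1-O6 each rise to a double bond, and N9-C8 and C3-C1 each drop to a single bond.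

B: At the transition state the labelled atoms bear about as much charge, signs aside, as at the reactant end of the path.

A: Of every 100 steps computed alike whose labelled atoms bear about as much charge, signs aside, at the transition state, acetonitrile in the conductor-like model lowers the barrier in 54, leaves it about the same in 33 and raises it in 13: this step is one of the 54 with the lower barrier; in SMD acetonitrile lowers this step's barrier.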